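The forecaster reasoned that in `c1cccc2c1C(/C(=C/c1cc(OC)[c:8]([O-:2])c(c1)CN1CCCCC1)C2)=O.c1(ccc(cc1)[CH2:7][Br:3])F>>O=C1c2ccccc2C/C1=C\c1cc([c:8](c(CN2CCCCC2)c1)[O:2][CH2:7]c1ccc(F)cc1)OC.[Br-:3]` the charged oxygen O2 should attack C7 and displace bromine. The step is a halide displacement at carbon by an aryloxide.

What do the drawn structures hold? In the substrate, C8 carries O2, and the two ring carbons next to C8 bear a methoxy group and a piperidinylmethyl group. Across the ring from C8 stands an alkene, which ties that ring to a five-membered ring ketone. In the fluorobenzyl bromide, C7 is bonded to Br3 and to the fluorinated ring. O2-C7 forms and C7-Br3 breaks.

How high should the barrier be? The forecaster reasoned that the charge on O2 should spread into the ring and through the alkene to the carbonyl. That should make O2 a weaker nucleophile than a simple alkoxide, and it should raise the barrier. The methoxy and piperidinylmethyl groups beside O2 should raise it further. The fluorinated ring should lower it by overlap with C7, and bromide should be an excellent leaving group. The forecaster concluded with a single figure for the barrier.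

What should the transition state look like? The forecaster pictured a fairly central one. C7-Br3 should be stretched beyond its normal length, and O2-C7 should remain long. The forecaster assigned each of these two bonds a length.

Now the calculation. The coordinates and energies were obtained with a neural network potential, OrbMol v2. Barriers count from the complex of the two partners, as gas-phase electronic energy, except where stated.

The displacement comes out with an 18.3 kcal/mol barrier. The blind forecast of 12.0 kcal/mol for the barrier ended up 6.3 kcal/mol too low. The barrier comes from one starting conformer.

How do the three reacting atoms stand at the saddle point? The computed structure has O2-C7-Br3 at 166° in the transition state.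

How far have the bonds changed there? GFN2-xTB gave the Wiberg bond orders and the charges. The transition state carries a bond order of 0.29 for O2-C7 at the transition state, a bond order of 0.48 for C7-Br3 and a bond order of 1.38 for C8-O2.

Where does the charge stand? The substrate has given up charge at the transition state, and the fluorobenzyl bromide has taken up charge at the transition state.

Next, the breaking bond. The reactant side has a C7-Br3 separation of 1.95 Å at the reactant end of the path, and the saddle point has C7-Br3 at 2.47 Å in the transition structure. The guess of 2.40 Å for C7-Br3 came out 0.07 Å too short.

That leaves the new bond. The product has O2-C7 of length 1.44 Å at the product end. Between the same two atoms, the saddle point shows an O2-C7 distance of 2.06 Å at the saddle point. The guess of 2.00 Å for O2-C7 came out 0.06 Å too short. The potential mimics ωB97M-V in def2-TZVPD.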